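`C[Si](C)(C)C/[CH:7]=[CH:2]/[O:6][CH2:4][C:3]#[CH:8]>>C[Si](C)(C)C[C@H:7]([CH:8]=[C:3]=[CH2:4])[CH:2]=[O:6]`

`CCOC(=O)/[CH:7]=[CH:2]/[O:6][CH2:4][C:3]#[CH:8]>>CCOC(=O)[C@H:7]([CH:8]=[C:3]=[CH2:4])[CH:2]=[O:6]`

Read from left to right, both reactions drawn here are of one class: each is a propargyl Claisen-type [3,3]-sigmatropic rearrangement to an allene.

The (trimethylsilyl)methyl member and the ethoxycarbonyl member share one working core: a propargyl vinyl ether in which O6 joins the alkene carbon C2 to the methylene carbon C4. C2 is double-bonded to C7, C4 carries C3, and C3 is triple-bonded to the terminal carbon C8. In both reactions, C7-C8 forms and O6-C4 breaks. Around those two changes the rest of the chain rearranges: C2-O6 rises to a double bond, C7-C2 drops to a single bond, C4-C3 rises to a double bond, and C3-C8, a triple bond in the reactant, is a double bond in the product. The one group that is changed sits on C7, an atom that gains a bond in the reaction: the (trimethylsilyl)methyl member carries a methylene bearing a trimethylsilyl group there, and the ethoxycarbonyl member carries an ethyl ester. Each product is an aldehyde with C2 as its carbonyl carbon, and C7 now holds the changed group, C2, a hydrogen and C8, one end of the allene that runs through C3 to C4.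

No lower barrier is named where the two lie within 1.0 kcal/mol; each structure is the one optimised at B3LYP-D3(BJ)/def2-SVP, whatever the level of its energy; electronic energy and the gas phase apply to every barrier here; either member's barrier starts from the reactant at its lowest located minimum.

The (trimethylsilyl)methyl member's barrier stands at 28.9 kcal/mol and the ethoxycarbonyl member's at 32.6 kcal/mol at B3LYP/def2-SVP, a gap of 3.7 kcal/mol with the (trimethylsilyl)methyl member as the lower.

The barriers at B3LYP-D3(BJ)/def2-SVP are 25.9 kcal/mol for the (trimethylsilyl)methyl member and 30.2 kcal/mol for the ethoxycarbonyl member; the (trimethylsilyl)methyl member's is the lower by 4.3 kcal/mol.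

The barriers move by -3.0 kcal/mol for the (trimethylsilyl)methyl member and by -2.4 kcal/mol for the ethoxycarbonyl member between B3LYP/def2-SVP and B3LYP-D3(BJ)/def2-SVP; the gap, the ethoxycarbonyl member's barrier less the (trimethylsilyl)methyl member's, goes from +3.7 kcal/mol to +4.3 kcal/mol: a move of 0.6 kcal/mol.

Among 79 counted pairs that 54 reactions of the class form, a barrier's move has a median size of 2.8 kcal/mol, a gap's move one of 0.6 kcal/mol, and eight of ten gaps move by no more than 0.9 kcal/mol; of the 65 pairs whose gap is called at B3LYP/def2-SVP, the order at B3LYP-D3(BJ)/def2-SVP is the same in 59, the reverse in none and too close to call in 6; this pair is among those counted.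

If a further pair of this class is in question, the gap at B3LYP-D3(BJ)/def2-SVP is usually found within 0.9 kcal/mol of the gap at B3LYP/def2-SVP; the barriers themselves move at least twice as far: 2.8 kcal/mol in the median against 0.6 kcal/mol; these numbers are on the change of level alone, not on how true either level is.

The gap of this pair moves by 0.6 kcal/mol, which lies within the 0.9 kcal/mol that covers eight cases of ten; and the order stands: the lower barrier is the (trimethylsilyl)methyl member's at B3LYP/def2-SVP and at B3LYP-D3(BJ)/def2-SVP.

How often such an estimate holds was counted on some computed cases of the class; for further cases it may hold less often.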